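The forecaster in this case had the structures, the bonds that change, the level, the medium and the question asked; it had no number from the calculation. The reaction in front of it is `O=[N+]([O-])/[CH:3]=[CH:9]/[CH:5]=[CH2:4].Fc1cc(F)cc(C[CH:6]=[O:2])c1>>O=[N+]([O-])[C@@H:3]1[CH:9]=[CH:5][CH2:4][O:2][C@@H:6]1Cc1cc(F)cc(F)c1`. As drawn, from left to right, this step is a hetero-Diels-Alder reaction of a diene with a heterodienophile. Partner A is `[CH2:4]=[CH:5]/[CH:9]=[CH:3]/[N+](=O)[O-]`, which bears C3, C4, C5 and C9, and partner B is `[O:2]=[CH:6]Cc1cc(F)cc(F)c1`, which bears O2 and C6. Read off the drawing, the nitro group stands on C3, the arylmethyl group stands on C6, and the product holds a ring of six atoms running through C3, C9, C5, C4, O2 and C6. Two bonds form, C3-C6 and C4-O2. C9-C5 rises to a double bond, while C3-C9, C5-C4 and C6-O2 each drops to a single bond.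

From these drawings alone the forecaster reasoned toward the look of the transition state. It reasoned, mistakenly, that the nitro group would make C3 the most electrophilic terminus, which in this nitrodiene is in fact C4. It expected C6 to pair with C3 and O2 to reach for the remote terminus C4. The forecaster judged the carbon-carbon bond to be the electronically favourable one, and it expected that bond to be the more advanced at the transition state. It assumed that a harder, smaller oxygen would need more reorganization of charge and that the carbon-oxygen bond would stay long. The forecaster expected the carbon-oxygen bond to be clearly longer than the carbon-carbon bond. It reasoned that nothing would activate the carbonyl and that both partners would have to distort considerably, and it concluded that the barrier would reflect this cost. The forecaster pictured a transition state standing midway along the path.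

The calculation allows each of these items to be examined in turn, beginning with the geometry. The path ends with C3-C6 measuring 1.55 Å at the product end of the path, and the optimised structure on the way there has C3-C6 measuring 2.11 Å at the transition state. The forecast of 2.02 Å for C3-C6 turned out 0.09 Å too short, which counts as a hit. The other new bond shows C4-O2 measuring 1.42 Å at the product end of the path, and the same optimised structure has C4-O2 measuring 1.95 Å at the transition state. The forecast of 2.55 Å for C4-O2 turned out 0.60 Å too long.

Lengths alone leave open how far the electrons have moved, and that question calls for a definition. By bond order is meant the Wiberg bond order in the IAO basis, by charge the IAO charge, at B3LYP-D3(BJ)/def2-SVP. Along the chain of partner A the calculation has a C9-C5 bond order of 1.47 at the transition state, a C3-C9 bond order of 1.34 and a C5-C4 bond order of 1.40. The carbonyl of partner B has a C6-O2 bond order of 1.44. For the two new bonds, the bond order of C3-C6 at the transition state, 0.41, and that of C4-O2, 0.40, are about the same. C3-C6 has made 43% of its change in bond order at the transition state, and C4-O2 has made 42% of its change in bond order. On average the two forming bonds stand at 42% of their change in bond order, and the path carries a synchronicity of 0.98 at the transition state. The blind forecast that the transition state would be central holds: the saddle point is central. Along the path C3-C6 and C4-O2 change together, and the path runs in one stage.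

The frontier orbitals of the separate partners come next. The gap from the HOMO of partner B to the LUMO of partner A at B3LYP-D3(BJ)/def2-SVP, 4.1 eV, is smaller than the gap from the HOMO of partner A to the LUMO of partner B at B3LYP-D3(BJ)/def2-SVP, 6.5 eV. Between the partners, partner A has given up 0.12 e of charge at the transition state, and partner B has taken up 0.12 e of charge at the transition state.

That leaves the energies. Here energies are given in electronic energy at ωB97M-V/def2-TZVP//B3LYP-D3(BJ)/def2-SVP in the gas phase and a barrier is counted from the separated molecules, unless something else is named. The step as a whole has a reaction energy of -28.0 kcal/mol between the separate, relaxed molecules of the two sides, in electronic energy at ωB97M-V/def2-TZVP//B3LYP-D3(BJ)/def2-SVP in the gas phase. Turning to the cost of reaching the saddle point, the electronic distortion energy of partner A at B3LYP-D3(BJ)/def2-SVP in the gas phase, 28.3 kcal/mol, is larger than that of partner B, 11.9 kcal/mol. Opposite these distortions stands an electronic interaction energy of -26.7 kcal/mol between the two distorted partners at the transition state at B3LYP-D3(BJ)/def2-SVP in the gas phase. One figure for the climb is a 13.6 kcal/mol barrier above the separated molecules, in electronic energy at B3LYP-D3(BJ)/def2-SVP in the gas phase. The reference figure for the climb is a 20.3 kcal/mol barrier above the separated molecules, in electronic energy at ωB97M-V/def2-TZVP//B3LYP-D3(BJ)/def2-SVP in the gas phase. The blind forecast of 26.0 kcal/mol for the barrier in electronic energy above the separated molecules at ωB97M-V/def2-TZVP//B3LYP-D3(BJ)/def2-SVP in the gas phase turned out 5.7 kcal/mol too high.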